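The alkyne `C[C:4]#[C:2]c1ccco1` has two unlike ends. C4 carries a methyl group, and C2 carries a furan ring, joined through the ring carbon next to the furan oxygen. The other reactant, nitrous oxide, `[N-:5]=[N+:8]=[O:6]`, is a chain of three atoms, with N5 at one end, O6 at the other and N8 in the middle. N5 bears the formal negative charge and N8 the formal positive charge. Each end of the chain can be drawn onto either alkyne carbon, and that gives a fork with two branches.

Path 2 is drawn as `[N-:5]=[N+:8]=[O:6].C[C:4]#[C:2]c1ccco1>>C[c:4]1[n:5][n:8][o:6][c:2]1-c1ccco1`. There O6-C2 forms and N5-C4 forms, and the product is `Cc1nnoc1-c1ccco1`. Path 1 is drawn as `[N-:5]=[N+:8]=[O:6].C[C:4]#[C:2]c1ccco1>>C[c:4]1[o:6][n:8][n:5][c:2]1-c1ccco1`. Here O6-C4 forms and N5-C2 forms, and the product is `C[c:4]1[o:6][n:8][n:5][c:2]1-c1ccco1`. Both products contain a new ring of five atoms, with the furan ring still on C2 and the methyl group still on C4. The two are isomers: in one the new ring's oxygen is bonded to the carbon with the furan ring, in the other to the carbon with the methyl group. The whole question is one of pairing, of which end of the chain meets which alkyne carbon.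

The forecaster reasoned that nitrous oxide would be a poor dipole with a low-lying empty orbital. It reasoned that the filled orbital of the alkyne would govern the pairing. The forecaster thought that the furan ring would donate through C2 and raise the electron density on C4. C2 should then be the carbon able to bear positive charge. N5 was thought to be the electrophilic end of the chain. The forecaster expected that N5 would bond to C4 and that O6 would close onto C2. That pairing would be path 2. Path 1 would reverse the match and should have a less stabilised transition state. The forecaster expected that path 2 would have the lower barrier by a clear margin.

Unless the sentence names something else, read every energy as electronic energy at ωB97M-V/def2-TZVP on geometries from B3LYP-D3(BJ)/def2-SVP in the gas phase and every barrier as measured from the separated molecules. The blind forecast that path 2 would have the lower barrier does not hold: the barrier in electronic energy above the separated molecules at ωB97M-V/def2-TZVP//B3LYP-D3(BJ)/def2-SVP in the gas phase on path 2, 30.5 kcal/mol, is higher than that on path 1, 28.2 kcal/mol.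

The next question concerns the two saddle points. By bond order is meant the Wiberg bond order in the IAO basis, at B3LYP-D3(BJ)/def2-SVP. At the transition state of each path the reacting atoms form a ring of five atoms. Taking path 2 with its pairing, O6-C2 has covered 19% of the way to its product bond order at the transition state of path 2, and N5-C4 has covered 32% of the way to its product bond order. For path 1 the same question goes to the other pairing: O6-C4 has covered 22% of the way to its product bond order at the transition state of path 1, and N5-C2 has covered 29% of the way to its product bond order. Read against the whole of each path, the transition state is early in both paths.

Comparing the paths directly, path 1 is favoured over path 2, of the paths computed, and the barrier in electronic energy above the separated molecules at ωB97M-V/def2-TZVP//B3LYP-D3(BJ)/def2-SVP in the gas phase of path 1 lies 2.3 kcal/mol below that of path 2. As for the size of the gap, the blind forecast of 2.5 kcal/mol for the gap by which path 2 would lie below the other, both barriers taken in electronic energy above the separated molecules at ωB97M-V/def2-TZVP//B3LYP-D3(BJ)/def2-SVP in the gas phase, came out 4.8 kcal/mol too large.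

What sets the two transition states apart? One measure is the overall progress of the forming bonds. The mean share of their change in bond order that the two forming bonds have made at the transition state of path 2, 26%, and that at the transition state of path 1, 26%, are about the same. The second measure compares the two forming bonds with each other: the synchronicity at the transition state of path 1, 0.87, is larger than that at the transition state of path 2, 0.75. The two ring products can be set side by side as well: the reaction energy in electronic energy between the separate, relaxed molecules of the two sides at ωB97M-V/def2-TZVP//B3LYP-D3(BJ)/def2-SVP in the gas phase on path 2, -45.0 kcal/mol, is higher than that on path 1, -46.6 kcal/mol. One further comparison of the two paths closes the account: the barrier in electronic energy above the separated molecules at B3LYP-D3(BJ)/def2-SVP in the gas phase on path 2, 24.7 kcal/mol, is higher than that on path 1, 23.1 kcal/mol.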